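Before anything else, what sits at the reacting atoms? The drawing settles that much: `C[C@H](OC(F)(F)F)[CH:2]=[O+:1][BH3-:3]>>C[C@H](OC(F)(F)F)[CH2:2][O:1][BH2:3]`. On the left, C2 carries one hydrogen and a double bond to O1. The carbon next to C2 holds a methyl group and an oxygen bearing a trifluoromethyl group. O1 carries a formal positive charge and is bonded to B3, which carries a formal negative charge and holds H3 and two other hydrogens. On the right, the former H3 sits on C2, and O1 is joined to C2 and to B3.

What has to change? H3-C2 forms and B3-H3 breaks, and the C2-O1 double bond drops to a single bond.

The step drawn here, read from left to right, is a hydride shift from boron to carbon in the Lewis adduct of a borane and a carbonyl compound.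

What could be foreseen from the structures alone? The forecaster reasoned that the positive charge on O1 would make C2 strongly electrophilic. The forecaster expected the oxygen substituent and its trifluoromethyl group to increase that electrophilicity further. It reasoned that this would lower the barrier. The forecaster expected the cyclic path of the hydrogen to carry an unfavourable transfer angle. It reasoned that the internal and organised character of the step would offset that cost. The forecaster concluded that a barrier would still remain. At the transition state, B3-H3 should be stretched and H3-C2 should still be long. It reasoned that boron would release the hydrogen readily to so electrophilic a carbon.

Any claim about progress needs its terms fixed: by bond order is meant the Wiberg bond order in the IAO basis, by charge the IAO charge, at B3LYP-D3(BJ)/def2-SVP. The forecaster judged each bond by its fractional change. It concluded that H3-C2 would be further along than B3-H3.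

So where does the hydrogen actually stand at the saddle point? The optimised structure has H3-C2 at 2.09 Å and B3-H3 at 1.24 Å at the transition state. What are those lengths to be read against? The ends of the path have H3-C2 measuring 1.10 Å at the product end of the path and B3-H3 measuring 1.22 Å at the reactant end of the path. Taking the forming bond, the blind forecast of 1.45 Å for H3-C2 at the transition state is 0.64 Å shorter than the calculated value. The forecast of 1.35 Å for B3-H3 is 0.11 Å longer than the calculated value.

Lengths are one measure; what do the bond orders say? The saddle point has an H3-C2 bond order of 0.06 and a B3-H3 bond order of 0.88. How far has each bond come? H3-C2 stands at 6% of its change in bond order, and B3-H3 stands at 10% of its change in bond order. On average the two forming and breaking bonds stand at 8% of their change in bond order. The blind forecast that H3-C2 would be further along than B3-H3 at the transition state does not hold: at the transition state, B3-H3 and H3-C2 are about equally far along. What of the bonds to O1? The same structure has a C2-O1 bond order of 1.57 at the transition state and a B3-O1 bond order of 0.52.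

Where between the two ends does this point lie? This is an early transition state, and the path runs in one stage.

That leaves the energies, and a height means nothing until its zero is named: barriers are counted from the reactant at its lowest located minimum; unless something else is named they are given in free energy (low modes after Grimme, 1 M), in the gas phase, at ωB97M-V/def2-TZVP//B3LYP-D3(BJ)/def2-SVP. How high is the climb? The calculation gives a 12.4 kcal/mol barrier in free energy (low modes after Grimme, 1 M) above the reactant at its lowest located minimum at ωB97M-V/def2-TZVP//B3LYP-D3(BJ)/def2-SVP in the gas phase. The blind forecast of 8.0 kcal/mol for the barrier in free energy (low modes after Grimme, 1 M) above the reactant at its lowest located minimum at ωB97M-V/def2-TZVP//B3LYP-D3(BJ)/def2-SVP in the gas phase lies 4.4 kcal/mol under the calculated value.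

And where does the step end? The two sides are separated by a reaction energy of -40.6 kcal/mol in free energy (low modes after Grimme, 1 M) between the separate, relaxed molecules of the two sides at ωB97M-V/def2-TZVP//B3LYP-D3(BJ)/def2-SVP in the gas phase.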